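Notes to self on this one, for later. Bonds to keep track of in `c1cnc[c:2]([C:3](=[O:8])[N-:4][Cl:7])c1>>c1cnc[c:2]([N:4]=[C:3]=[O:8])c1.[Cl-:7]`: C2-N4 forms, C2-C3 breaks, N4-Cl7 breaks. The step drawn here, read from left to right, is a Hofmann rearrangement of an N-haloamide anion to an isocyanate and a halide ion.

Reading the reactant `c1cnc[c:2]([C:3](=[O:8])[N-:4][Cl:7])c1`: C2 is a carbon of a six-membered ring that holds one nitrogen, and it carries the side chain through C3. C3 is double-bonded to O8 and single-bonded to N4, and N4 carries Cl7 and the formal negative charge. In the drawn product `c1cnc[c:2]([N:4]=[C:3]=[O:8])c1`, N4 sits directly on C2, and C3 stands between N4 and O8 with a double bond to each. Chlorine leaves as the chloride ion `[Cl-:7]`, which now holds the charge. C3-N4 rises to a double bond as drawn. The other ring atoms carry no labels, and none of their bonds form or break. C2 and N4 each stand in two of the three bonds named at the top, so those two atoms are the ones to watch.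

Two conventions for these notes. Bond orders are Wiberg bond orders in the IAO basis. Also, the level is B3LYP-D3(BJ)/ma-def2-SVP (with p functions on hydrogen) in a conductor-like polarizable continuum model of water and the energies are given in electronic energy, unless something else is named; a barrier is counted from the minimum at the reactant end of the path; the geometries were optimised in that medium too.

Three distances to follow along the path: C2-N4, C2-C3 and N4-Cl7. At 3% of the stretch of the path in which the bonds change the electronic energy at B3LYP-D3(BJ)/ma-def2-SVP (with p functions on hydrogen) in a conductor-like polarizable continuum model of water is 4.7 kcal/mol above the minimum at the reactant end of the path, with C2-N4 at 2.29 Å (bond order 0.04), C2-C3 at 1.54 Å (0.89), N4-Cl7 at 1.92 Å (0.86).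

Where does the transition state lie? The transition state lies at 39% of the stretch of the path in which the bonds change. The climb to it comes out as a barrier in electronic energy above the minimum at the reactant end of the path at B3LYP-D3(BJ)/ma-def2-SVP (with p functions on hydrogen) in a conductor-like polarizable continuum model of water that comes to 16.2 kcal/mol. Right beside it stands a barrier in electronic energy above the minimum at the reactant end of the path at ωB97M-V/def2-TZVP//B3LYP-D3(BJ)/ma-def2-SVP (with p functions on hydrogen) in a conductor-like polarizable continuum model of water that comes to 23.6 kcal/mol.

How far have the three forming and breaking bonds come at that saddle point? The three forming and breaking bonds have made 43% of their change in bond order at the transition state, on average: by that measure (under 40% early, over 60% late) it is central; where it lies on the way, in per cent of the stretch, is another measure.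

Do the bonds change together or one after the other? Along the path N4-Cl7 changes before C2-N4, and along the path C2-C3 lags behind N4-Cl7.

Where on the stretch does each bond pass the midpoint of its change? N4-Cl7 reaches half of its change at 32% of the stretch of the path in which the bonds change, C2-N4 reaches half of its change at 49% of that stretch, and C2-C3 reaches half of its change at 50% of that stretch. Along the path the bonds change in one stage.

Now the far side of the saddle point, and the same three bonds once more. The atoms to read there are C2, N4 and Cl7: at 75% of the stretch of the path in which the bonds change the electronic energy at B3LYP-D3(BJ)/ma-def2-SVP (with p functions on hydrogen) in a conductor-like polarizable continuum model of water is 14.6 kcal/mol below the minimum at the reactant end of the path, with C2-N4 at 1.49 Å (bond order 0.88), C2-C3 at 1.95 Å (0.14), N4-Cl7 at 2.86 Å (0.01). The point at 75% of that stretch is not the path's end: its energy stands 30.6 kcal/mol above the minimum at the product end of the path. The step as a whole has a reaction energy in electronic energy between the minima at the two ends of the path at B3LYP-D3(BJ)/ma-def2-SVP (with p functions on hydrogen) in a conductor-like polarizable continuum model of water that comes to -45.2 kcal/mol. This step's reaction energy is better taken from ωB97M-V/def2-TZVP, which on the same geometries gives -36.7 kcal/mol.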